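I start with the groups around the reacting atoms in `C[Si](C)(C)[C-:1]([C:4](C)=[CH2:7])[N+:8](C)=[CH2:3]>>C[Si](C)(C)[C:1]1=[C:4](C)[CH2:7][CH2:3][N:8]1C`. C1 carries the formal negative charge and the trimethylsilyl group. One neighbour of C1 is C4, which bears a methyl group and a double bond to the methylene end C7. The other neighbour is N8, which bears the formal positive charge, a methyl group and a double bond to the methylene end C3.

So the two methylene ends are the atoms that meet. C3-C7 forms. C1, C4, C7, C3 and N8 then make a five-membered ring in the product. C1-C4 rises to a double bond. C4-C7 drops to a single bond. N8-C3 drops to a single bond. In the product, the trimethylsilyl group and the methyl group stand on the two ends of the ring double bond, and N8 is neutral and keeps its methyl group.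

As drawn, from left to right, this step is a 1,5-electrocyclisation of a C-vinyl azomethine ylide.

Now I need the saddle point. I take it, with the minima on both sides, as optimised at B3LYP-D3(BJ)/def2-SVP. Every other level is a single point on those structures. Three things are open. How high is the barrier at the geometry's own level? What does each other level do to that barrier? How large is the reaction energy at each level?

Unless something else is named, an energy here is an electronic energy at B3LYP-D3(BJ)/def2-SVP in the gas phase and a barrier is counted from the reactant at its lowest located minimum.

I take the shifts one level at a time and commit to each before moving on. Going from B3LYP-D3(BJ)/def2-SVP to B3LYP/6-31G(d)//B3LYP-D3(BJ)/def2-SVP, in electronic energy in the gas phase, moves the barrier, counted from the reactant at its lowest located minimum, by 0.1 kcal/mol: the two values count as about the same.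

Next I keep the functional of the geometry's level and change the basis set. Going from B3LYP-D3(BJ)/def2-SVP to B3LYP-D3(BJ)/def2-TZVP//B3LYP-D3(BJ)/def2-SVP, in electronic energy in the gas phase, moves the barrier, counted from the reactant at its lowest located minimum, by 0.5 kcal/mol: the two values count as about the same.

Now I keep that basis set and change the functional. Going from B3LYP-D3(BJ)/def2-SVP to M06-2X/def2-TZVP//B3LYP-D3(BJ)/def2-SVP, in electronic energy in the gas phase, raises the barrier, counted from the reactant at its lowest located minimum, by 2.0 kcal/mol.

One more functional on the same basis set remains. Going from B3LYP-D3(BJ)/def2-SVP to ωB97M-V/def2-TZVP//B3LYP-D3(BJ)/def2-SVP, in electronic energy in the gas phase, moves the barrier, counted from the reactant at its lowest located minimum, by 0.5 kcal/mol: the two values count as about the same.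

Now I write down the barriers themselves, in the same order of levels. One set of structures, the saddle point and the minima on both sides as optimised at B3LYP-D3(BJ)/def2-SVP, gives a barrier in electronic energy above the reactant at its lowest located minimum in the gas phase of 9.9 kcal/mol at B3LYP-D3(BJ)/def2-SVP, 10.0 kcal/mol at B3LYP/6-31G(d), 10.4 kcal/mol at B3LYP-D3(BJ)/def2-TZVP, 11.9 kcal/mol at M06-2X/def2-TZVP and 10.4 kcal/mol at ωB97M-V/def2-TZVP.

I turn to the other end of the path, with the same levels in the same order.

I start from a reaction energy of -41.3 kcal/mol at B3LYP-D3(BJ)/def2-SVP in the gas phase, in electronic energy, between the reactant and the product, each at its lowest located minimum. Next I note a reaction energy of -44.1 kcal/mol at B3LYP/6-31G(d)//B3LYP-D3(BJ)/def2-SVP in the gas phase, in electronic energy, between the reactant and the product, each at its lowest located minimum. Then comes a reaction energy of -38.7 kcal/mol at B3LYP-D3(BJ)/def2-TZVP//B3LYP-D3(BJ)/def2-SVP in the gas phase, in electronic energy, between the reactant and the product, each at its lowest located minimum. I add a reaction energy of -42.7 kcal/mol at M06-2X/def2-TZVP//B3LYP-D3(BJ)/def2-SVP in the gas phase, in electronic energy, between the reactant and the product, each at its lowest located minimum. I close with a reaction energy of -46.1 kcal/mol at ωB97M-V/def2-TZVP//B3LYP-D3(BJ)/def2-SVP in the gas phase, in electronic energy, between the reactant and the product, each at its lowest located minimum.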